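What could the forecaster see? It had the drawn structures, the list of bonds that change, the level and the medium. It had no energy, no length and no bond order from the calculation.

The step drawn here, read from left to right, is a 1,3-dipolar cycloaddition of an azimine to an alkyne.

Partner A is `C/[N:7]=[N+:9](\C)[N-:5]c1ccccc1`, which bears N5, N7 and N9, and partner B is `[CH:1]#[CH:3]`, which bears C1 and C3.

Start with what anyone can read off the drawing. Partner A is a chain of three nitrogens in the sequence N7, N9, N5. N7 carries a methyl group and is drawn doubly bonded to N9. N9 carries the second methyl group and the formal positive charge. N5 carries the phenyl group and the formal negative charge. Partner B is a triple bond between C1 and C3, with only hydrogen on each carbon. Two bonds form, N7-C1 and N5-C3, and the product as drawn is a ring of five atoms: N7, N9, N5, C3 and C1.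

Three things have to be known about this step. How high is the barrier? How long are the two forming bonds at the saddle point? Where on the path does that saddle point lie?

The forecaster reasoned that lone pairs at both ends of the dipole would feed the empty orbital of the alkyne. It reasoned that an unactivated alkyne would still demand a real barrier, but that good donor termini should keep that barrier down. On the bonds, the forecaster thought that N5 would stay the more nucleophilic end despite its phenyl group. N5-C3 should then be the shorter forming bond and N7-C1 the longer one. The forecaster pictured long forming bonds and an alkyne that had only begun to bend, and it concluded that the transition state would be central.

Each of these claims needs checking, and the energy comes first. What do the numbers refer to?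

What follows is electronic energy at ωB97M-V/def2-TZVP on geometries from B3LYP-D3(BJ)/def2-SVP in the gas phase wherever nothing else is named, with each barrier counted from the separated molecules.

Is there any intermediate to worry about on the way up? The path runs in one stage.

What must be paid to bring the two molecules into their saddle-point shapes, and what comes back from their contact? The 7.8 kcal/mol of electronic energy to distort partner A, the 8.9 kcal/mol of electronic energy to distort partner B and the electronic interaction energy of -8.4 kcal/mol between them add up to the barrier of 8.3 kcal/mol in electronic energy above the separated molecules at B3LYP-D3(BJ)/def2-SVP in the gas phase.

Of the two distortions, the electronic distortion energy of partner B at B3LYP-D3(BJ)/def2-SVP in the gas phase, 8.9 kcal/mol, is larger than that of partner A, 7.8 kcal/mol.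

That split belongs to the geometry level, so the height itself still has to be settled. The calculation arrives at a barrier of 13.3 kcal/mol in electronic energy above the separated molecules at ωB97M-V/def2-TZVP//B3LYP-D3(BJ)/def2-SVP in the gas phase.

The blind forecast of 15.0 kcal/mol for the barrier in electronic energy above the separated molecules at ωB97M-V/def2-TZVP//B3LYP-D3(BJ)/def2-SVP in the gas phase lies 1.7 kcal/mol over the calculated value and counts as a hit.

How much lies on the far side of the saddle point? The whole step carries a -66.5 kcal/mol reaction energy in electronic energy between the separate, relaxed molecules of the two sides at ωB97M-V/def2-TZVP//B3LYP-D3(BJ)/def2-SVP in the gas phase.

Now the geometry, one bond at a time. The optimised saddle point has N7-C1 measuring 2.11 Å at the transition state.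

The forecast of 2.32 Å for N7-C1 is 0.21 Å longer than the calculated value.

The second forming bond needs the same check. The same structure has N5-C3 measuring 2.20 Å.

The forecast of 2.15 Å for N5-C3 is 0.05 Å shorter than the calculated value and counts as a hit. But the guess that N5-C3 would be the shorter forming bond does not hold: N7-C1 is the shorter one.

What yardstick do these distances have? The finished ring has N7-C1 measuring 1.40 Å at the product end of the path, beside N5-C3 measuring 1.44 Å.

A distance alone says little about position on the path, and the question of position needs bond orders.

The bond orders are of Wiberg's kind, in the IAO basis and the charges are IAO charges, at B3LYP-D3(BJ)/def2-SVP.

The saddle point shows a bond order of 0.35 for N7-C1 at the transition state and a bond order of 0.31 for N5-C3.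

What of the bonds that were there from the outset? They stand at a bond order of 2.55 for C1-C3, a bond order of 1.32 for N7-N9 and a bond order of 1.27 for N9-N5.

Those values still have to be set against the product. N7-C1 has covered 31% of the way to its product bond order at the transition state, and N5-C3 has covered 30% of the way to its product bond order.

On average the two forming bonds stand at 30% of their change in bond order.

The blind forecast that the transition state would be central does not hold: the saddle point is early.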